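Look at the step as drawn: `Br/[CH:9]=[CH:4]/[CH:1]=[CH2:7].c1cncc(C[CH:2]=[O:3])c1>>Br[C@@H:9]1[CH:4]=[CH:1][CH2:7][C@@H:2](Cc2cccnc2)[O:3]1`. Two bonds have to be made, C7-C2 and C9-O3. No bond breaks outright, but C7-C1, C4-C9 and C2-O3 each drop to a single bond, and C1-C4 rises to a double bond. Trace it on the structures: C7 joins the aldehyde carbon C2, O3 joins C9, the carbon bearing the bromine, and a ring of six atoms closes. The step drawn here, read from left to right, is a hetero-Diels-Alder reaction of a diene with a heterodienophile. The transition state is exo, and its reacting atoms form a ring of six.

What do you want to know now? How high is that saddle point? And is there one height, or does the answer depend on the kind of energy you quote? We begin with the bare electronic energy, and the convention comes first: energies are given in electronic energy at ωB97M-V/def2-TZVP//B3LYP-D3(BJ)/def2-SVP in the gas phase and a barrier is counted from the separated molecules, unless something else is named. This saddle point has a barrier of 23.0 kcal/mol in electronic energy above the separated molecules at ωB97M-V/def2-TZVP//B3LYP-D3(BJ)/def2-SVP in the gas phase.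

What does zero-point energy do to that figure? You now read a barrier of 25.3 kcal/mol in electronic energy with zero-point energy above the separated molecules at ωB97M-V/def2-TZVP//B3LYP-D3(BJ)/def2-SVP in the gas phase. And enthalpy? Here the step has a barrier of 24.3 kcal/mol in enthalpy above the separated molecules at ωB97M-V/def2-TZVP//B3LYP-D3(BJ)/def2-SVP in the gas phase.

Take free energy next, with every vibration treated as a harmonic oscillator. You arrive at a barrier of 39.3 kcal/mol in free energy (harmonic, 1 atm) above the separated molecules at ωB97M-V/def2-TZVP//B3LYP-D3(BJ)/def2-SVP in the gas phase. How do soft vibrations enter? Treating low modes after Grimme means that each vibration's entropy lies between that of a harmonic oscillator and that of a free rotor, the softer the vibration the closer to the rotor, while zero-point energy and enthalpy stay harmonic. That treatment gives a barrier of 40.1 kcal/mol in free energy (low modes after Grimme, 1 atm) above the separated molecules at ωB97M-V/def2-TZVP//B3LYP-D3(BJ)/def2-SVP in the gas phase.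

One choice remains, the standard state. The harmonic treatment gives a barrier of 37.4 kcal/mol in free energy (harmonic, 1 M) above the separated molecules at ωB97M-V/def2-TZVP//B3LYP-D3(BJ)/def2-SVP in the gas phase. Grimme's treatment gives a barrier of 38.2 kcal/mol in free energy (low modes after Grimme, 1 M) above the separated molecules at ωB97M-V/def2-TZVP//B3LYP-D3(BJ)/def2-SVP in the gas phase.

Where does the step lead? The path has a -30.4 kcal/mol reaction energy in electronic energy between the minima at the two ends of the path at ωB97M-V/def2-TZVP//B3LYP-D3(BJ)/def2-SVP in the gas phase. Its geometry level gives a -29.5 kcal/mol reaction energy in electronic energy between the minima at the two ends of the path at B3LYP-D3(BJ)/def2-SVP in the gas phase.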